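Start with what sits at the reacting carbons, and read it off this reaction: `O=[C:4]=[CH:1]Cl.C[C:9](F)=[C:7]=O>>C[C@@:9]1(F)[C:4](=O)[C@@H:1](Cl)[C:7]1=O`. As drawn, from left to right, this step is a [2+2] cycloaddition of two ketenes to a cyclobutane-1,3-dione. What do you see in the left-hand molecule? A chain of three atoms: an oxygen, then C4, then C1. C4 carries that oxygen by a double bond and is doubly bonded to C1 as well, and nothing else stands on it. C1 carries one hydrogen and one chlorine. And the right-hand molecule? Again a chain: an oxygen, then C7, then C9, with C7 bound only to that oxygen and to C9. C9 carries a methyl group and a fluorine, and no hydrogen. So you have two central carbons, C4 and C7, and two substituted end carbons, C1 and C9.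

Now, which atoms join? Trace the labels across the arrow. The central carbon of the right-hand molecule, C7, meets the end carbon of the left-hand one, C1: C1-C7 forms. The central carbon of the left-hand molecule, C4, meets the end carbon of the right-hand one, C9: C4-C9 is the other new bond. What becomes of the double bonds between central and end carbons? C1-C4 drops to a single bond, and C9-C7 drops to a single bond. The carbon-oxygen double bonds at C4 and at C7 stay as drawn, and so do the bonds to chlorine, fluorine, hydrogen and the methyl group.

What is new in the product? A four-membered carbon ring runs C1, C4, C9, C7, with a carbonyl group at C4 and at C7; C1 bears hydrogen and chlorine, and C9 bears methyl and fluorine.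

B3LYP-D3(BJ)/def2-SVP, gas phase, for energies, geometries and harmonic frequencies alike; in this class two molecules meet at the saddle point, and both barriers count from the separated molecules. Vibrations keep half a quantum each even at absolute zero: the zero-point energy; its change on the way to the saddle point goes into the barrier. This reaction's barrier: 3.2 kcal/mol in electronic energy, 4.0 kcal/mol with zero-point energy; the correction is +0.8 kcal/mol. 99 reactions of the class are counted: their median correction is +1.2 kcal/mol, and four of five run from +0.7 kcal/mol to +1.7 kcal/mol. Adding 1.2 kcal/mol to the electronic barrier of each of these reactions gave the one with zero-point energy to within 0.5 kcal/mol in at least four cases in five: the margin to keep. Here: 3.2 kcal/mol plus 1.2 kcal/mol makes 4.4 kcal/mol, against 4.0 kcal/mol computed: 0.4 kcal/mol apart, inside the margin.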